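In `COC(=O)[c:11]1[n:6][n:7][cH:2][n:10][n:4]1` the ester group sits on the ring carbon C11 and a hydrogen sits on the ring carbon C2. These two carbons stand opposite each other, with N4 and N10 on one side of the ring and N6 and N7 on the other. In `CO[C:9]#[C:1]C` the methoxy group sits on C9 and the methyl group on C1, the two ends of the triple bond. The step as drawn is `COC(=O)[c:11]1[n:6][n:7][cH:2][n:10][n:4]1.CO[C:9]#[C:1]C>>COC(=O)[C@:11]12[N:6]=[N:7][C@H:2]([N:10]=[N:4]1)[C:9](OC)=[C:1]2C`. As drawn, from left to right, this step is a Diels-Alder reaction of an azine with an alkyne. Two bonds form, C11-C1 and C2-C9. C1-C9 is a triple bond in the alkyne and a double bond in `CO[C:9]1=[C:1](C)[C@:11]2(C(=O)OC)[N:4]=[N:10][C@H:2]1[N:7]=[N:6]2`. N4-N10 and N6-N7 rise to double bonds, while C11-N4, C11-N6, C2-N10 and C2-N7 drop to single bonds.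

The forecaster reasoned that both new bonds should form through a single transition state and in one stage. The forecaster reasoned that the methoxy oxygen would donate its lone pair into the triple bond, which would make C1 the nucleophilic end. It mistakenly expected the ester group to make C11 the more electrophilic ring carbon (such an acceptor gives that role to the far carbon, C2), so in its view C1 should reach for C11. The forecaster concluded that C11-C1 should change before C2-C9. The forecaster argued that the ester should lower the acceptor orbital of the ring and that the methoxy group should raise the donor orbital of the alkyne. It concluded that this match should bring the barrier down and that the transition state should lie early.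

Unless the sentence names something else, read every energy as electronic energy at B3LYP-D3(BJ)/def2-SVP in the gas phase and every barrier as measured from the complex of the two partners. Bond orders are Wiberg bond orders in the IAO basis. The bonds to look at are C11-C1 and C2-C9, and at 4% of the stretch of the path in which the bonds change, the electronic energy at B3LYP-D3(BJ)/def2-SVP in the gas phase is 14.0 kcal/mol above the complex of the two partners, with C11-C1 at 2.60 Å (bond order 0.07), C2-C9 at 2.59 Å (0.06).

Where does the transition state lie? 40% of the stretch of the path in which the bonds change lies before the transition state. The blind forecast that the transition state would be early holds: judged by how far the bond changes have come at the transition state, 30% on average (under 40% early, over 60% late), the transition state is early; the per cent of the stretch says where it lies on the way, which is another measure.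

How high is the barrier? The climb comes out as a barrier of 24.5 kcal/mol at ωB97M-V/def2-TZVP//B3LYP-D3(BJ)/def2-SVP in the gas phase, in electronic energy, above the complex of the two partners. Beside it stands a barrier of 23.0 kcal/mol at B3LYP-D3(BJ)/def2-SVP in the gas phase, in electronic energy, above the complex of the two partners. The blind forecast of 13.0 kcal/mol for the barrier in electronic energy above the complex of the two partners at B3LYP-D3(BJ)/def2-SVP in the gas phase was 10.0 kcal/mol too low.

Do the two new bonds change together or one after the other? At the transition state, C11-C1 and C2-C9 are about equally far along. C11-C1 is half changed at 54% of the stretch of the path in which the bonds change, and C2-C9 is half changed at 55% of that stretch. As to the sequence, the blind forecast that C11-C1 would change before C2-C9 along the path stays open: the calculation does not settle it. The forecast that the path would run in one stage holds: the path runs in one stage.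

For C11-C1 and C2-C9 once more, at 50% of the stretch of the path in which the bonds change, the electronic energy at B3LYP-D3(BJ)/def2-SVP in the gas phase is 21.5 kcal/mol above the complex of the two partners, with C11-C1 at 2.13 Å (bond order 0.44), C2-C9 at 2.07 Å (0.42). At 50% of that stretch the path is not yet at its end: the energy there lies 54.4 kcal/mol above the minimum at the product end of the path. The calculation gives a reaction energy of -32.9 kcal/mol at B3LYP-D3(BJ)/def2-SVP in the gas phase, in electronic energy, between the minima at the two ends of the path.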